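`CC(C)/[CH:2]=[S+:8]/[O-:1].COC(=O)CC[C:7]#[CH:4]>>COC(=O)CC[C:7]1=[CH:4][O:1][S:8][C@@H:2]1C(C)C`

`CC(C)/[CH:2]=[S+:8]/[O-:1].c1cncc(C[C:7]#[CH:4])c1>>CC(C)[C@H:2]1[S:8][O:1][CH:4]=[C:7]1Cc1cccnc1`

The two reactions drawn here belong to one class: read from left to right, each is a 1,3-dipolar cycloaddition of a sulfine (a thiocarbonyl oxide) to an alkyne.

The single change between the two structures lies on the alkyne: the (methoxycarbonyl)methyl member carries a (methoxycarbonyl)methyl group where the 3-pyridyl member carries a 3-pyridyl group. The other partner is the same sulfine in both reactions, with an isopropyl group and a hydrogen on C2, a double bond from C2 to S8, and O1 bonded to S8; S8 bears the formal positive charge and O1 the formal negative one. Each alkyne is terminal: C4 carries a hydrogen and C7 a methylene carbon. The changed group stands on that methylene carbon. It is attached to no atom that gains or loses a bond, and one carbon separates it from C7. In the (methoxycarbonyl)methyl member the group is a second methylene ending in a methyl ester; in the 3-pyridyl member it is a six-membered ring with one nitrogen, joined through the ring carbon two bonds from that nitrogen. In both reactions two bonds form, C2-C7 and O1-C4, while C2-S8 drops to a single bond and C7-C4 drops from a triple to a double bond. Each product is an uncharged ring of five atoms, running O1, S8, C2, C7, C4. C2 keeps its isopropyl group and hydrogen and is drawn with a defined configuration, C4 keeps its hydrogen, and C7 keeps the side chain.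

No structure is optimised anew for either level: the geometries are those of B3LYP-D3(BJ)/def2-SVP; the two barriers have the same kind of zero: the separated molecules; the kind of energy and the medium stay the same throughout: electronic energy, in the gas phase; at 1.0 kcal/mol or less a gap counts as too close to call. For the (methoxycarbonyl)methyl member the barrier at M06-2X/def2-TZVP is 23.6 kcal/mol, for the 3-pyridyl member it is 22.4 kcal/mol; the 3-pyridyl member's is the lower by 1.2 kcal/mol. The (methoxycarbonyl)methyl member's barrier stands at 23.0 kcal/mol and the 3-pyridyl member's at 21.7 kcal/mol at ωB97M-V/def2-TZVP, a gap of 1.3 kcal/mol with the 3-pyridyl member as the lower. From M06-2X/def2-TZVP to ωB97M-V/def2-TZVP the (methoxycarbonyl)methyl member's barrier moves by -0.6 kcal/mol and the 3-pyridyl member's by -0.7 kcal/mol; taken as the 3-pyridyl member's barrier less the (methoxycarbonyl)methyl member's, the gap is -1.2 kcal/mol at M06-2X/def2-TZVP and -1.3 kcal/mol at ωB97M-V/def2-TZVP, a move of 0.1 kcal/mol. For the 566 pairs counted in this class, which 461 reactions make up, by size, the median move is 0.6 kcal/mol for a barrier and 0.2 kcal/mol for a gap, and eight gaps of ten move by 0.5 kcal/mol or less; where the gap is called at M06-2X/def2-TZVP, in 259 pairs, the order holds at ωB97M-V/def2-TZVP in 251, turns in none and is too close to call in 8; this pair is among those counted. If a further pair of this class is in question, the gap at M06-2X/def2-TZVP stands for the gap at ωB97M-V/def2-TZVP, give or take 0.5 kcal/mol in eight cases of ten; against a gap's 0.2 kcal/mol, a barrier's own median move is 0.6 kcal/mol: twice as much or more; none of these numbers says how accurate either level is. This pair's own move of the gap, 0.1 kcal/mol, lies within the 0.5 kcal/mol that covers eight cases of ten; the order of the two holds, with the 3-pyridyl member the lower at M06-2X/def2-TZVP as at ωB97M-V/def2-TZVP.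

How often such an estimate holds was counted on some computed cases of the class; for further cases it may hold less often.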